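We draw the reaction on the board: `c1c2O[C@@H](COc3ccc([C@H:4](CC(=O)O)C#CC)cc3)COc2ccc1CO.c1ccc2C(=O)[N:3](C(=O)c2c1)[O:5]>>CC#C[C:4](CC(O)=O)c1ccc(cc1)OC[C@@H]1Oc2c(ccc(CO)c2)OC1.[OH:5][N:3]1C(c2c(C1=O)cccc2)=O`. On the left stands the substrate, where C4 carries H4, an aryl ring, an alkyne carbon and a methylene group bearing the acid. Beside it we have the phthalimide oxyl, with O5 on N3 and N3 between two carbonyl groups. Between the two sides C4-H4 breaks and H4-O5 forms. This is a hydrogen atom transfer to the phthalimide N-oxyl radical.

The forecaster was shown the structures, the changing bonds, the method and the questions, and no number. The forecaster reasoned that C4 is a doubly activated tertiary centre, benzylic and propargylic at once. It reasoned that the radical at C4 would be delocalised into both pi systems, so its carbon-hydrogen bond should be considerably weaker than an ordinary benzylic one. The forecaster expected the new oxygen-hydrogen bond to be fairly strong, and it reasoned that the step should be exergonic. The forecaster assumed that loss of zero-point energy in the stretching mode would lower the barrier. It assumed that the tighter transition state would raise the free energy. The forecaster expected a somewhat early transition state, with C4-H4 stretched moderately. It reasoned that a hydrogen between carbon and oxygen would lie slightly closer to oxygen, and that the early character would offset this. The forecaster concluded that the two distances should be nearly equal.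

We need energies now. The zero is the complex of the two partners, with gas-phase free energy (low modes treated after Grimme, 1 atm and 298 K). The geometries and energies were produced by a neural network potential, OrbMol v2. The potential was trained to match ωB97M-V/def2-TZVPD. A small network taught on related steps at the potential's target DFT level corrected each electronic energy.

How high is the step? The computation gives an activation barrier of 14.2 kcal/mol, and the blind guess of 12.0 kcal/mol for the barrier lies 2.2 kcal/mol under the calculated value. The step comes with a -8.9 kcal/mol reaction energy between the path's two minima, where the products remain together as one complex. Just one starting arrangement and conformer of the partners was followed.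

Now the geometry, beginning on the oxyl. For N3-O5 we write up an N3-O5 distance of 1.25 Å in the path's first minimum, an N3-O5 distance of 1.31 Å at the saddle and an N3-O5 distance of 1.36 Å at the path's end.

Next comes the bond that breaks. The substrate has C4-H4 measuring 1.09 Å at the reactant end, and the transition state has C4-H4 at 1.28 Å at the saddle point. The forecast of 1.27 Å for C4-H4 is 0.01 Å shorter than the calculated value.

That leaves the bond that forms. The product has H4-O5 of length 0.97 Å at the path's end. At the saddle point we find an H4-O5 distance of 1.28 Å at the saddle; the guess of 1.24 Å for H4-O5 is 0.04 Å shorter than the calculated value. Not drawn is a hydrogen bond at the end, from the former H4 to a hydroxyl oxygen (three bonds from C4). The correction enters the electronic energy only, and the thermal terms are the potential's own.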